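`N#Cc1cccc([C:4](=[CH:1]/[CH:10]=[CH2:2])/[CH:9]=[CH:7]\[CH3:6])c1`

Start with the chain as drawn, `C=C/C=C(\C=C/C)c1cccc(C#N)c1`. Seven carbons run from C2 to C6, with three double bonds among them, and C4 is the middle one. C4 carries an aryl ring with a cyano group in the meta position. On one side of C4 stands C1, double-bonded to C4 and bearing a vinyl group made of C10 and the methylene end C2. On the other side stands C9, double-bonded to C7, and C7 bears the methyl group C6, which holds H6.

Which bonds change? On both paths H6-C6 breaks and C6-C7 rises to a double bond. The paths part at the carbon that takes up H6.

On the one-seven hydrogen shift to EZ-alkenes path, H6 goes to the other end of the chain. H6-C2 forms, C10-C2 drops to a single bond, C1-C10 rises to a double bond, C4-C1 drops to a single bond, C9-C4 rises to a double bond and C7-C9 drops to a single bond. In labels this is `N#Cc1cccc([C:4](=[CH:1]/[CH:10]=[CH2:2])/[CH:9]=[CH:7]\[CH3:6])c1>>N#Cc1cccc([C:4](/[CH:1]=[CH:10]\[CH3:2])=[CH:9]/[CH:7]=[CH2:6])c1`. Its product, `C=C/C=C(\C=C/C)c1cccc(C#N)c1`, is drawn the same as the reactant.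

On the one-five hydrogen shift to E-alkene path, H6 goes to C1, the neighbour of C4. H6-C1 forms, C4-C1 drops to a single bond, C9-C4 rises to a double bond and C7-C9 drops to a single bond. The vinyl group stays as drawn. In labels this is `C=C/[CH:1]=[C:4](c1cccc(C#N)c1)\[CH:9]=[CH:7]/[CH3:6]>>C=C[CH2:1]/[C:4](c1cccc(C#N)c1)=[CH:9]\[CH:7]=[CH2:6]`, and in the product `[CH2:6]=[CH:7]/[CH:9]=[C:4](\[CH2:1]C=C)c1cccc(C#N)c1` C1 is a methylene between the vinyl group and C4.

What would one read from these structures alone? The forecaster reasoned that the shift to C1 would need a tight cyclic arrangement. It argued that the ends of that arrangement would be pulled out of alignment with the double bonds. The forecaster thought that this transition state would already feel the loss of conjugation in the product. The forecaster pictured the shift to C2 in a relaxed helical arrangement spanning the whole chain. It reasoned that the product of that shift would keep its conjugation. The forecaster expected that the one-seven hydrogen shift to EZ-alkenes path would have the clearly lower barrier. The forecaster also guessed a figure for the gap.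

The level is ωB97M-V/def2-TZVP//B3LYP-D3(BJ)/def2-SVP in the gas phase and the energies are given in electronic energy, unless something else is named; a barrier is counted from the reactant at its lowest located minimum. The blind forecast that the one-seven hydrogen shift to EZ-alkenes path would have the lower barrier holds: the barrier in electronic energy above the reactant at its lowest located minimum at ωB97M-V/def2-TZVP//B3LYP-D3(BJ)/def2-SVP in the gas phase on the one-seven hydrogen shift to EZ-alkenes path, 27.2 kcal/mol, is lower than that on the one-five hydrogen shift to E-alkene path, 40.6 kcal/mol. On the size of the gap, the blind forecast of 9.0 kcal/mol for the gap by which the one-seven hydrogen shift to EZ-alkenes path would lie below the other, both barriers taken in electronic energy above the reactant at its lowest located minimum at ωB97M-V/def2-TZVP//B3LYP-D3(BJ)/def2-SVP in the gas phase, came out 4.4 kcal/mol too small.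

The two barriers now stand side by side. The barrier in electronic energy above the reactant at its lowest located minimum at ωB97M-V/def2-TZVP//B3LYP-D3(BJ)/def2-SVP in the gas phase of the one-five hydrogen shift to E-alkene path lies 13.4 kcal/mol above that of the one-seven hydrogen shift to EZ-alkenes path. At the fork, the one-seven hydrogen shift to EZ-alkenes path is favoured over the one-five hydrogen shift to E-alkene path, of the paths computed.

What do the two transition states look like? The bond orders are of Wiberg's kind, in the IAO basis and the charges are IAO charges, at B3LYP-D3(BJ)/def2-SVP. The transition state is central in both paths. How far have the bonds to H6 come at each saddle point? H6-C6 and H6-C2 are about equally far along at the transition state of the one-seven hydrogen shift to EZ-alkenes path, and at the transition state of the one-five hydrogen shift to E-alkene path, H6-C6 and H6-C1 are about equally far along. The two paths are about the same in the mean share of their change in bond order that the two forming and breaking bonds have made, the charge on H6, the charge on C6 and the synchronicity, all at the transition state.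

The carbon that receives H6 is a different atom on each path. At the receiving end, the calculation has -0.33 e on C2 at the transition state of the one-seven hydrogen shift to EZ-alkenes path, beside -0.21 e on C1 at the transition state of the one-five hydrogen shift to E-alkene path.

Next come the two products. The reaction energy in electronic energy between the separate, relaxed molecules of the two sides at ωB97M-V/def2-TZVP//B3LYP-D3(BJ)/def2-SVP in the gas phase on the one-seven hydrogen shift to EZ-alkenes path, 0.0 kcal/mol, is lower than that on the one-five hydrogen shift to E-alkene path, 3.6 kcal/mol.

One more pair of barriers remains. The barrier in electronic energy above the reactant at its lowest located minimum at B3LYP-D3(BJ)/def2-SVP in the gas phase on the one-five hydrogen shift to E-alkene path, 37.7 kcal/mol, is higher than that on the one-seven hydrogen shift to EZ-alkenes path, 20.8 kcal/mol.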